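`CC(C)[C:5]#[C:9][CH2:3][O:2][C:1](C)=[CH2:6]`

An isopropyl group sits on C5, at one end of the triple bond between C5 and C9. The other end, C9, carries the methylene carbon C3, and C3 is bonded to the ether oxygen O2. On the far side of O2 stands C1, which bears a methyl group and a double bond to the methylene end C6. The step as drawn is `CC(C)[C:5]#[C:9][CH2:3][O:2][C:1](C)=[CH2:6]>>CC(C)[C:5]([CH2:6][C:1](C)=[O:2])=[C:9]=[CH2:3]`.

As drawn, from left to right, this step is a propargyl Claisen-type [3,3]-sigmatropic rearrangement to an allene.

Reading the two sides against each other, C6-C5 forms and O2-C3 breaks. C1-O2 rises to a double bond, C3-C9 rises to a double bond, and C6-C1 drops to a single bond. C9-C5 is drawn triple on the left and double on the right. The atoms C6, C1, O2, C3, C9 and C5 make up the ring of six atoms at the transition state.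

The forecaster reasoned that bond making and bond breaking would be coupled in a single cyclic transition state, so the path should run in one stage. From the structures one would expect a strongly exothermic step, because a carbonyl double bond would replace a carbon-oxygen single bond; that pull should put the transition state early. The forecaster mistakenly reasoned that the lone pairs on O2 would stabilise a partial positive charge on the propargyl fragment, though O2 is the atom that leaves that fragment and its lone pairs conjugate with the C6-C1 double bond instead; on that mistaken premise, O2-C3 should change before C6-C5. The forecaster assumed that bending the linear alkyne toward an allene would carry an energy penalty, and that this penalty should add to the barrier.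

Energies are given in electronic energy at B3LYP-D3(BJ)/def2-SVP in the gas phase and a barrier is counted from the minimum at the reactant end of the path, unless something else is named. The bond orders are of Wiberg's kind, in the IAO basis and the charges are IAO charges.

First the shape of the path. The blind forecast that the path would run in one stage holds: the path runs in one stage.

The atoms to watch are C6 and C5, and with them O2 and C3. 4% of the way along the stretch of the path in which the bonds change, the electronic energy at B3LYP-D3(BJ)/def2-SVP in the gas phase lies 13.3 kcal/mol above the minimum at the reactant end of the path; C6-C5 measures 2.62 Å (bond order 0.05), O2-C3 measures 1.47 Å (0.88).

Where does the transition state lie? The transition state lies at 42% of the stretch of the path in which the bonds change. The blind forecast that the transition state would be early holds: judged by how far the bond changes have come, the transition state is early.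

How high is that saddle point? The climb comes out as a 28.7 kcal/mol barrier at ωB97M-V/def2-TZVP//B3LYP-D3(BJ)/def2-SVP in the gas phase, in electronic energy, above the minimum at the reactant end of the path, beside a 24.4 kcal/mol barrier at B3LYP-D3(BJ)/def2-SVP in the gas phase, in electronic energy, above the minimum at the reactant end of the path. The blind forecast of 30.0 kcal/mol for the barrier in electronic energy above the minimum at the reactant end of the path at B3LYP-D3(BJ)/def2-SVP in the gas phase proved 5.6 kcal/mol too high.

Do C6-C5 and O2-C3 change together or one after the other? O2-C3 reaches half of its change at 46% of the stretch of the path in which the bonds change, and C6-C5 reaches half of its change at 52% of that stretch. The blind forecast that O2-C3 would change before C6-C5 along the path has the numbers leaning in its favour: they put O2-C3 ahead, though not by enough on every measure for a firm call.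

Now C6-C5 and O2-C3 once more, on the far side of the saddle point. 76% of the way along the stretch of the path in which the bonds change, the electronic energy at B3LYP-D3(BJ)/def2-SVP in the gas phase lies 6.3 kcal/mol above the minimum at the reactant end of the path; C6-C5 measures 1.77 Å (bond order 0.80), O2-C3 measures 2.14 Å (0.13).

The point at 76% of that stretch is not the path's end: its energy stands 31.4 kcal/mol above the minimum at the product end of the path. The whole step carries a -25.1 kcal/mol reaction energy at B3LYP-D3(BJ)/def2-SVP in the gas phase, in electronic energy, between the minima at the two ends of the path.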